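`CC(C)O/[CH:5]=[CH:4]\[O:6][CH2:9][CH:1]=[CH2:3]`

Note to self on the allyl vinyl ether rearrangement. Bonds to make and break: C5-C3 forms and O6-C9 breaks. Everything else in the reacting set only changes its order as drawn: C4-O6 rises to a double bond, C9-C1 rises to a double bond, C5-C4 drops to a single bond, C1-C3 drops to a single bond.

The starting material is `CC(C)O/[CH:5]=[CH:4]\[O:6][CH2:9][CH:1]=[CH2:3]`. Reading along the chain: C3, C1, C9, O6, C4, C5, six atoms in a row, with the isopropoxy group on C5. The product is `CC(C)O[C@@H:5]([CH2:3][CH:1]=[CH2:9])[CH:4]=[O:6]`, an aldehyde at C4 with C5 now a stereocentre that carries the isopropoxy group and the allyl chain. At the saddle point the reacting atoms form a ring of six atoms, and the calculation has it as a chair.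

What I want to pin down: how high is the climb to that chair, and what number do I get when the level is changed while the structures are kept? Convention for these notes: barriers are counted from the reactant at its lowest located minimum; unless something else is named they are given in electronic energy, in the gas phase, at B3LYP-D3(BJ)/def2-SVP.

Starting with the level that gave the geometries, the chair saddle point comes with a barrier of 22.5 kcal/mol in electronic energy above the reactant at its lowest located minimum at B3LYP-D3(BJ)/def2-SVP in the gas phase. For the whole step the same calculation has a reaction energy of -16.9 kcal/mol in electronic energy between the separate, relaxed molecules of the two sides at B3LYP-D3(BJ)/def2-SVP in the gas phase.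

Next level, a single point on the same set of optimised structures, with the dispersion term kept. The result is a barrier of 21.1 kcal/mol in electronic energy above the reactant at its lowest located minimum at B3LYP-D3(BJ)/6-31G(d)//B3LYP-D3(BJ)/def2-SVP in the gas phase. As a shift, going from B3LYP-D3(BJ)/def2-SVP to B3LYP-D3(BJ)/6-31G(d)//B3LYP-D3(BJ)/def2-SVP, in electronic energy in the gas phase, lowers the barrier, counted from the reactant at its lowest located minimum, by 1.4 kcal/mol. The step as a whole has a reaction energy of -18.2 kcal/mol in electronic energy between the separate, relaxed molecules of the two sides at B3LYP-D3(BJ)/6-31G(d)//B3LYP-D3(BJ)/def2-SVP in the gas phase.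

Then the remaining level, again as a single point on those structures. Here I get a barrier of 25.2 kcal/mol in electronic energy above the reactant at its lowest located minimum at B3LYP/6-31G(d)//B3LYP-D3(BJ)/def2-SVP in the gas phase. Across the step it finds a reaction energy of -17.4 kcal/mol in electronic energy between the separate, relaxed molecules of the two sides at B3LYP/6-31G(d)//B3LYP-D3(BJ)/def2-SVP in the gas phase. Against the geometry's own level, going from B3LYP-D3(BJ)/def2-SVP to B3LYP/6-31G(d)//B3LYP-D3(BJ)/def2-SVP, in electronic energy in the gas phase, raises the barrier, counted from the reactant at its lowest located minimum, by 2.7 kcal/mol.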